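Read from left to right, `C=CC[N+:1](=[CH2:4])[O-:8].C[C:3]([N+](=O)[O-])=[CH2:2]>>C=CC[N:1]1[CH2:4][C@@:3](C)([N+](=O)[O-])[CH2:2][O:8]1` has an allyl group on the nitrogen N1 of the nitrone, which also bears the methylene end C4 and the oxygen O8, and a methyl group and a nitro group on C3 of the alkene, whose other end C2 is a methylene. As drawn, from left to right, this step is a 1,3-dipolar cycloaddition of a nitrone to an alkene. On the left stand two molecules: the nitrone `C=CC[N+:1](=[CH2:4])[O-:8]`, with a formal positive charge on N1 and a formal negative charge on O8, and the nitroalkene `[CH2:2]=[C:3](C)[N+](=O)[O-]`. On the right stands one molecule, `C=CC[N:1]1[CH2:4][C@@:3](C)([N+](=O)[O-])[CH2:2][O:8]1`, in which N1 and O8 carry no formal charge. Two bonds are new on the product side: C4-C3 forms between the methylene end of the nitrone and the substituted alkene carbon, and O8-C2 forms between the nitrone oxygen and the alkene methylene. The double bond C4-N1 drops to a single bond, and the double bond C3-C2 drops to a single bond. The atoms N1, C4, C3, C2 and O8 make up a five-membered ring. C3 carries the methyl group, the nitro group, C4 and C2, and the drawing fixes one configuration at this centre. Each reaction energy is taken between the separate, relaxed molecules of the two sides; the geometries come from B3LYP-D3(BJ)/def2-SVP and stay the same at both levels; electronic energies in the gas phase are used throughout. This step's reaction energy reads -34.2 kcal/mol at M06-2X/def2-TZVP and -35.5 kcal/mol at ωB97M-V/def2-TZVP: the reaction energy shifts by -1.3 kcal/mol. In this class, with 482 steps counted, the shift has its median at -1.6 kcal/mol; -2.5 kcal/mol to -0.8 kcal/mol holds eight of ten; this step is among those counted and lies inside that span. Given a further step of the class, its reaction energy at M06-2X/def2-TZVP less 1.6 kcal/mol stands for the one at ωB97M-V/def2-TZVP, usually to within 0.9 kcal/mol, that span's farthest reach from its median; it is the shift's spread that the margin measures: how near either level comes to the true value is another matter. On this step: -34.2 kcal/mol less 1.6 kcal/mol gives -35.8 kcal/mol; the value computed at ωB97M-V/def2-TZVP is -35.5 kcal/mol, a gap of 0.3 kcal/mol, inside the margin.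

How often such an estimate holds was counted on some computed cases of the class; for further cases it may hold less often.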